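Notes to self, step by step. Reactant end of the path, every bond as drawn: `C[Se:1]c1ccco1.FC(F)(F)[C:3](=[O:4])[O:9][OH:8]>>C[Se@@:1](c1ccco1)=[O:8].FC(F)(F)[C:3]([OH:4])=[O:9]`.

On the left, Se1 carries a methyl group and a five-membered ring with one oxygen, bonded through the ring carbon next to that oxygen. The other molecule is a chain: a trifluoromethyl group on C3, C3 double-bonded to O4 and single-bonded to O9, then O9-O8, then O8-H8 at the end. Across the arrow, O8 is bonded to Se1, the former H8 is bonded to O4, and O9 is still on C3. Se1 then carries three different groups: the methyl group, the ring and O8.

The step drawn here, read from left to right, is an oxidation of a selenide to the selenoxide by a peracid.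

Going through the drawing bond by bond, two bonds form, Se1-O8 and H8-O4, and two break, O8-H8 and O8-O9. In the drawing, C3-O4 drops to a single bond and O9-C3 rises to a double bond. O8 is the atom to watch: both of its drawn bonds break, and its one new bond goes to Se1. The four bonds fall into two pairs. Se1-O8 and O8-O9 share O8, while O8-H8 and H8-O4 share H8. The ring and the trifluoromethyl group keep their drawn bonds on both sides.

Conventions for what comes next: unless something else is named, an energy here is an electronic energy at B3LYP-D3(BJ)/def2-SVP in the gas phase and a barrier is counted from the complex of the two partners. Also, charges are IAO charges and bond orders are Wiberg bond orders in the IAO basis.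

Where does the transition state lie? 26% of the stretch of the path in which the bonds change lies before the transition state.

The atoms to look at here are Se1, O8, O9 and H8, all four bonds at once. 26% of the way along the stretch of the path in which the bonds change, the electronic energy at B3LYP-D3(BJ)/def2-SVP in the gas phase lies 12.7 kcal/mol above the complex of the two partners; Se1-O8 measures 2.39 Å (bond order 0.32), H8-O4 measures 1.85 Å (0.08), O8-H8 measures 0.99 Å (0.78), O8-O9 measures 1.71 Å (0.62).

How high is the barrier? The calculation gives a barrier that comes to 12.7 kcal/mol in electronic energy above the complex of the two partners at B3LYP-D3(BJ)/def2-SVP in the gas phase. Beside it stands a barrier that comes to 17.3 kcal/mol in electronic energy above the complex of the two partners at ωB97M-V/def2-TZVP//B3LYP-D3(BJ)/def2-SVP in the gas phase.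

And how far have the four bonds come at the transition state? At the transition state the four forming and breaking bonds stand, on average, at 19% of their change in bond order; under 40% counts as early and over 60% as late, so it is early; the per cent of the stretch measures something else, the place on the way.

Do the bonds change together, or one after the other? Along the path O8-H8 lags behind O8-O9, and along the path Se1-O8 changes before H8-O4. For the pair that shares H8, along the path H8-O4 and O8-H8 change together. The path has a single stage.

Then look at Se1, O8, O9, H8 and O4 once more, with the same four bonds in view. 100% of the way along the stretch of the path in which the bonds change, the electronic energy at B3LYP-D3(BJ)/def2-SVP in the gas phase lies 11.2 kcal/mol below the complex of the two partners; Se1-O8 measures 1.74 Å (bond order 1.04), H8-O4 measures 1.14 Å (0.57), O8-H8 measures 1.43 Å (0.28), O8-O9 measures 2.42 Å (0.02). From the point at 100% of that stretch the energy has 25.9 kcal/mol yet to fall to the minimum at the product end of the path. For the step the calculation has a -37.1 kcal/mol reaction energy in electronic energy between the minima at the two ends of the path at B3LYP-D3(BJ)/def2-SVP in the gas phase.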